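What can be trusted before any calculation? Only the drawing: `FC(F)(F)[C:7]1=[C:9](C(F)(F)F)[C@:5]2(c3ccccc3Cl)O[C@H:4]1[CH:1]=[CH:2]2`. Two bridgehead carbons, C4 and C5, are joined through one oxygen. C4 carries a hydrogen, and C5 carries a phenyl ring with an ortho chlorine. Two two-carbon bridges also span these bridgeheads. C7 and C9 form one bridge, a double bond with a trifluoromethyl group on each carbon; C7 is attached to C4 and C9 to C5. C1 and C2 form the other bridge, a double bond with a hydrogen on each carbon; C1 is attached to C4 and C2 to C5.

Either bridge can leave, and what stays behind closes up as a furan. Which bonds have to go? On one path C5-C2 and C4-C1 break. Acetylene departs and the furan keeps both trifluoromethyl groups, as in `FC(F)(F)[C:7]1=[C:9](C(F)(F)F)[C@:5]2(c3ccccc3Cl)O[C@H:4]1[CH:1]=[CH:2]2>>FC(F)(F)[c:7]1[c:9](C(F)(F)F)[c:5](-c2ccccc2Cl)o[cH:4]1.[CH:2]#[CH:1]`. On the other path C5-C9 and C4-C7 break. The alkyne with its two trifluoromethyl groups departs and the furan keeps the aryl ring alone, as in `FC(F)(F)[C:7]1=[C:9](C(F)(F)F)[C@:5]2(c3ccccc3Cl)O[C@H:4]1[CH:1]=[CH:2]2>>FC(F)(F)[C:7]#[C:9]C(F)(F)F.Clc1ccccc1-[c:5]1o[cH:4][cH:1][cH:2]1`.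

From these structures alone, what would one expect? The forecaster reasoned that both transition states would gain alike from the emerging furan. It reasoned that any difference would have to come from the bridge that leaves. The forecaster argued that the transition state for losing a bridge should resemble that of the forward cycloaddition, which should be easiest with electron-withdrawing groups on the dienophile carbons. The forecaster expected that the trifluoromethyl groups on C7 and C9 would stabilise charge moving toward the leaving alkyne. It thought that the acetylene bridge would offer no such help, and that the furan bearing two trifluoromethyl groups would do nothing to assist. The forecaster expected that the loss of the more substituted bridge would have the lower barrier, and it guessed a size for the gap.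

Unless something else is named, an energy here is an electronic energy at ωB97M-V/def2-TZVP on geometries from B3LYP-D3(BJ)/def2-SVP in the gas phase, and a barrier is counted from the reactant at its lowest located minimum. Now the order of the two paths: the blind forecast that the loss of more substituted bridge path would have the lower barrier holds: the barrier in electronic energy above the reactant at its lowest located minimum at ωB97M-V/def2-TZVP//B3LYP-D3(BJ)/def2-SVP in the gas phase on the loss of less substituted bridge path, 41.7 kcal/mol, is higher than that on the loss of more substituted bridge path, 37.3 kcal/mol. The blind forecast of 4.0 kcal/mol for the gap by which the loss of more substituted bridge path would lie below the other, both barriers taken in electronic energy above the reactant at its lowest located minimum at ωB97M-V/def2-TZVP//B3LYP-D3(BJ)/def2-SVP in the gas phase, came out 0.4 kcal/mol too small, which counts as a hit.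

What do the saddle points behind these barriers look like? Charges are IAO charges and bond orders are Wiberg bond orders in the IAO basis, at B3LYP-D3(BJ)/def2-SVP. Are the two breaking bonds of a path stretched equally? In the calculation, C5-C2 at the transition state of the loss of less substituted bridge path, 2.22 Å, is longer than C4-C1, 2.04 Å. The alkyne loss has its own pair: C5-C9 at the transition state of the loss of more substituted bridge path, 2.32 Å, is longer than C4-C7, 2.04 Å.

Both paths start from the same reactant. The barrier in electronic energy above the reactant at its lowest located minimum at ωB97M-V/def2-TZVP//B3LYP-D3(BJ)/def2-SVP in the gas phase of the loss of more substituted bridge path lies 4.4 kcal/mol below that of the loss of less substituted bridge path. The loss of more substituted bridge path is favoured over the loss of less substituted bridge path, of the paths computed.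

Where along its path does each saddle point stand? The transition state of the loss of less substituted bridge path is central, and the transition state of the loss of more substituted bridge path is late.

Do the bridgeheads tell the paths apart? The two paths are about the same in the charge on C5 and the charge on C4, all at the transition state. What, then, do the departing carbons carry? The leaving acetylene unit has C1 with a charge of -0.21 e at the transition state of the loss of less substituted bridge path and C2 with a charge of -0.20 e. The leaving alkyne unit has C7 with a charge of -0.09 e at the transition state of the loss of more substituted bridge path and C9 with a charge of -0.12 e.

How do the products compare once apart? The reaction energy in electronic energy between the separate, relaxed molecules of the two sides at ωB97M-V/def2-TZVP//B3LYP-D3(BJ)/def2-SVP in the gas phase on the loss of less substituted bridge path, 14.2 kcal/mol, is lower than that on the loss of more substituted bridge path, 24.0 kcal/mol.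

How does the comparison of barriers look at the level of the geometries? The barrier in electronic energy above the reactant at its lowest located minimum at B3LYP-D3(BJ)/def2-SVP in the gas phase on the loss of more substituted bridge path, 30.8 kcal/mol, is lower than that on the loss of less substituted bridge path, 36.3 kcal/mol.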